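`O=[C:8]=[CH2:9].c1csc([C:4]#[CH:5])c1>>O=[C:8]1[CH2:9][CH:5]=[C:4]1c1cccs1`

`O=[C:8]=[CH2:9].N#C[C:4]#[CH:5]>>N#C[C:4]1=[CH:5][CH2:9][C:8]1=O`

Each of the two reactions drawn here, read from left to right, is a [2+2] cycloaddition of a ketene with an alkyne to a cyclobutenone.

Both reactions start from the same ketene, with its carbonyl carbon C8 and its methylene carbon C9, and in both the partner is a terminal alkyne whose C5 carries one hydrogen and whose C4 carries the substituent. The same two bonds form in the 2-thienyl member and the cyano member: C9-C5 joins the methylene end of the ketene to the alkyne carbon that bears hydrogen, and C8-C4 joins the carbonyl carbon to the substituted alkyne carbon. No bond is drawn as breaking. C9-C8 drops to a single bond, and C4-C5, a triple bond in the alkyne, stands as a double bond in the product. The one group that is changed sits directly on C4, an atom that gains a bond: the 2-thienyl member has a thiophene ring there, attached through a ring carbon next to sulfur, and the cyano member has a cyano group, attached through its carbon. Each product is a four-membered ring of C8, C9, C5 and C4, with the oxygen still on C8 as a ketone, a methylene at C9 and the substituent on the ring double bond at C4.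

The two barriers have one kind of zero: the separated molecules; the energies at both levels rest on the geometries optimised at B3LYP-D3(BJ)/def2-SVP; which barrier is the lower is said only for gaps over 1.0 kcal/mol; electronic energy and the gas phase hold for every barrier here.

The 2-thienyl member's barrier stands at 33.0 kcal/mol and the cyano member's at 35.5 kcal/mol at M06-2X/def2-TZVP: the two lie 2.5 kcal/mol apart, and the 2-thienyl member has the lower barrier.

At ωB97M-V/def2-TZVP the barrier is 31.6 kcal/mol for the 2-thienyl member and 34.8 kcal/mol for the cyano member; the gap is 3.2 kcal/mol, and the lower barrier is the 2-thienyl member's.

With the change of level the 2-thienyl member's barrier moves by -1.4 kcal/mol and the cyano member's by -0.7 kcal/mol: the gap (the cyano member's barrier less the 2-thienyl member's) goes from +2.5 kcal/mol to +3.2 kcal/mol and so moves by 0.7 kcal/mol.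

For the 68 pairs counted in this class, which 57 reactions make up, a gap moves by 0.5 kcal/mol in the median where a barrier moves by 0.6 kcal/mol (sizes alone), and by 1.2 kcal/mol or less in eight pairs of ten; among the 56 pairs with a called gap at M06-2X/def2-TZVP the order is the same at ωB97M-V/def2-TZVP for 56, the other way round for none and too close to call for none; this pair is one of those counted.

Turning to a further pair of the class, the estimate of the gap at ωB97M-V/def2-TZVP is the gap at M06-2X/def2-TZVP, to within 1.2 kcal/mol in eight cases of ten; against a gap's 0.5 kcal/mol, a barrier's own median move is 0.6 kcal/mol: more, but not twice as much; these numbers leave aside how near either level comes to the truth.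

With 0.7 kcal/mol, the move of this pair's gap lies within the 1.2 kcal/mol that eight of ten keep; and the order stands: the lower barrier is the 2-thienyl member's at M06-2X/def2-TZVP and at ωB97M-V/def2-TZVP.

How often such an estimate holds was counted on some computed cases of the class; for further cases it may hold less often.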